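Bonds to make in `Cl[C:5]#[N+:6][O-:7].CO/[CH:2]=[CH:1]/[N+](=O)[O-]>>CO[C@@H:2]1[O:7][N:6]=[C:5](Cl)[C@H:1]1[N+](=O)[O-]`: C5-C1 and O7-C2. As drawn, from left to right, this step is a 1,3-dipolar cycloaddition of a nitrile oxide to an alkene.

Breaking side: no two atoms come apart as drawn. C1-C2 drops to a single bond. C5-N6 is drawn triple on the left and double on the right.

Left partner: the nitrile oxide, with chlorine on C5, a formal plus charge on N6 and a formal minus charge on O7. Right partner: the alkene, with one hydrogen each on C1 and C2, the nitro group on C1 and the methoxy group on C2, these two groups trans across the double bond as drawn.

The product is a five-membered ring of C5, N6, O7, C2 and C1, and the formal charges on N6 and O7 are gone. In it C2 bears two oxygens, O7 and the methoxy oxygen. C1 and C2 are both drawn as stereocentres.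

Nothing was optimised in a solvent model: the gas-phase geometries are kept, and the energy in such a model is computed on them as they are; the zero of every barrier is the separated molecules; the level is B3LYP-D3(BJ)/def2-SVP throughout, and the kind of energy is electronic. This step's barrier stands at 3.6 kcal/mol in the gas phase and at 5.1 kcal/mol in a conductor-like polarizable continuum model of toluene: a change of +1.5 kcal/mol. In the class as counted, 1,540 steps, a median shift of +0.9 kcal/mol is found, and a span of +0.5 kcal/mol to +1.5 kcal/mol for eight of ten; this step belongs to those counted and lies at the upper edge of that span. As for a further step of this class, the barrier in the conductor-like model of toluene is estimated as the one in the gas phase plus 0.9 kcal/mol; the margin that goes with the estimate is 0.6 kcal/mol, the span's greatest distance from the median; the margin takes up the spread of the shift: how near a continuum model comes to a real solvent is another matter; the margin of this class is larger than half of its median shift (0.6 kcal/mol against 0.9 kcal/mol): in eight of ten counted steps the barrier shifts the same way, by +0.5 kcal/mol at one end and +1.5 kcal/mol at the other. With this step's own numbers the rule reads 3.6 kcal/mol plus 0.9 kcal/mol, or 4.5 kcal/mol; the barrier computed in the conductor-like model of toluene is 5.1 kcal/mol; the two lie 0.6 kcal/mol apart, inside the margin; the barrier in the gas phase, left as it is, lies 1.5 kcal/mol from the value computed in the conductor-like model of toluene.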